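`CC(=O)[C:9]#[N+:1][N-:7]C.C[C@@H](C(F)(F)F)[CH:5]=[O:4]`

An acetyl group on C9, a methyl group on N7 and, on C5, a carbon bearing a methyl group and a trifluoromethyl group are what the drawing places at the reacting atoms of `CC(=O)[C:9]#[N+:1][N-:7]C.C[C@@H](C(F)(F)F)[CH:5]=[O:4]>>CC(=O)[C:9]1=[N:1][N:7](C)[C@@H:5]([C@@H](C)C(F)(F)F)[O:4]1`. As drawn, from left to right, this step is a 1,3-dipolar cycloaddition of a nitrile imine to a carbonyl group. The nitrile imine is a chain of three atoms, C9, N1 and N7: C9 bears the acetyl group and is triply bonded to N1, N1 carries a formal positive charge and is singly bonded to N7, and N7 carries a formal negative charge and bears its methyl group. The aldehyde has C5 doubly bonded to O4; C5 also carries one hydrogen and the branched substituent, whose carbon is a stereocentre with one hydrogen as its fourth group. The product is one molecule with a five-membered ring of C9, N1, N7, C5 and O4. Two bonds are new: C9-O4 joins the carbon end of the chain to the aldehyde oxygen, and N7-C5 joins the nitrogen end to the aldehyde carbon. No link between two atoms is gone. O4-C5 drops to a single bond, and C9-N1, triple in the nitrile imine, is a double bond in the ring. The product carries no formal charges. C5 there is bonded to four different groups, hydrogen, O4, N7 and the branched substituent, and is drawn with a defined configuration as a second stereocentre. A reaction energy is the difference between the separate, relaxed molecules of the two sides; one set of geometries, optimised at B3LYP-D3(BJ)/def2-SVP, serves both levels; the energies are electronic, in the gas phase. This step's reaction energy is -56.2 kcal/mol at M06-2X/def2-TZVP and -58.4 kcal/mol at ωB97M-V/def2-TZVP, a shift of -2.2 kcal/mol. Within the class, over 67 counted steps, the median shift is -2.0 kcal/mol and eight of ten fall between -2.9 kcal/mol and -1.3 kcal/mol; this step, one of those counted, lies inside that span. As to a further step of the class, take 2.0 kcal/mol off its reaction energy at M06-2X/def2-TZVP to estimate the one at ωB97M-V/def2-TZVP, allowing 0.9 kcal/mol (how far that span reaches from its median); the margin is on the shift between the two levels alone, not on how accurate either level is. Applied to this step, the rule turns -56.2 kcal/mol into -58.2 kcal/mol (less 2.0 kcal/mol); the calculation at ωB97M-V/def2-TZVP has -58.4 kcal/mol; the difference, 0.2 kcal/mol, is inside the margin.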